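The bonds to be made in `[N-:1]=[N+:6]=[O:8].COC(=O)[C:7]#[C:9]C(F)(F)F>>COC(=O)[c:7]1[n:1][n:6][o:8][c:9]1C(F)(F)F` are O8-C9 and N1-C7. The step drawn here, read from left to right, is a 1,3-dipolar cycloaddition of nitrous oxide to an alkyne. The left side holds two molecules. Nitrous oxide is the three-atom chain of N1, N6 and O8, drawn with the double bonds N6-N1 and O8-N6, a formal negative charge on the end atom N1 and a formal positive charge on the middle atom N6. The second molecule is an alkyne with the triple bond C9-C7, and its two carbon atoms carry different groups: C7 bears a methyl ester group and C9 bears a trifluoromethyl group. The right side holds one molecule, a ring of five atoms in the sequence C7, N1, N6, O8, C9, with the ring closed by the bond between C9 and C7. The new bond N1-C7 joins the negatively charged end of nitrous oxide to the ester-bearing carbon, and the new bond O8-C9 joins its oxygen end to the carbon that bears the trifluoromethyl group. The formal charges of N1 and N6 are absent from the product as drawn. Of the drawn bonds, none breaks outright. C9-C7, triple on the left, and O8-N6 and N6-N1, double on the left, are all ring bonds on the right, where the ring is drawn with delocalised bonds. Each reaction energy is the difference between the separate, relaxed molecules of the two sides: what the product side has, less what the reactant side has; in this class two molecules become one; energies, geometries and harmonic frequencies alike come from B3LYP-D3(BJ)/def2-SVP, gas phase. A correction of +2.7 kcal/mol leads from this step's reaction energy of -45.1 kcal/mol in electronic energy to -42.4 kcal/mol with zero-point energy. Zero-point energy is what vibrations hold even at absolute zero; one molecule made from two has more vibrations than the two had together. Across all classes, over 22,029 computed steps in which two molecules become one (none larger than 28 non-hydrogen atoms), the corrections have their median at +4.5 kcal/mol; +3.4 kcal/mol to +5.6 kcal/mol holds four in five; without a class to go by, the estimate is the electronic reaction energy plus 4.5 kcal/mol, give or take 1.1 kcal/mol. That count is mostly of cycloadditions, though, and a whole class of any kind can lie outside its margin. Counting this class alone, 56 steps give a median correction of +3.5 kcal/mol, four in five between +3.2 kcal/mol and +3.9 kcal/mol; this step's own correction lies under that range. To estimate the reaction energy with zero-point energy of a further step of this class, add 3.5 kcal/mol to its electronic reaction energy and allow 0.4 kcal/mol, as far as that range reaches from the median; it is the correction's spread that the margin measures: how accurate the reaction energy is at this level is another matter. On this step, by the count of molecules alone, -45.1 kcal/mol plus 4.5 kcal/mol gives -40.6 kcal/mol, 1.8 kcal/mol from the computed -42.4 kcal/mol: outside the count's margin of 1.1 kcal/mol. The class's rule on this step: -45.1 kcal/mol plus 3.5 kcal/mol gives -41.6 kcal/mol, 0.8 kcal/mol from the computed -42.4 kcal/mol, outside the class's margin of 0.4 kcal/mol; here the class's rule comes nearer.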